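The question: which bonds are made and broken in `C[C:3]#[N+:4][C-:5](c1cccc([N+](=O)[O-])c1)[CH:2]=[CH2:7]>>C[C:3]1=[N:4][C:5](c2cccc([N+](=O)[O-])c2)=[CH:2][CH2:7]1`, and what barrier does this step have?

The step drawn here, read from left to right, is a 1,5-electrocyclisation of a C-vinyl nitrile ylide.

C3-C7 is the one bond to be made, and no bond between the labelled atoms is broken outright: the other changes are changes of bond order. C2-C7 drops to a single bond. C5-C2 rises to a double bond. C3-N4, drawn as a triple bond in the reactant, is drawn as a double bond in the product.

The reactant is an open chain of five labelled atoms, in the sequence C3, N4, C5, C2, C7. C3 carries a methyl group and is joined to N4 by the triple bond. N4 has two neighbours, C3 and C5, and carries a formal positive charge. C5 carries a formal negative charge and bears, besides N4 and C2, a phenyl ring with a nitro group at the meta position counted from C5. The nitro group has its own pair of formal charges, drawn the same on both sides of the reaction. C2 has one hydrogen and is joined by a double bond to C7, a methylene end with two hydrogens. C3 and C7 are the two ends of the chain, so the new bond joins end to end. No hydrogen changes its atom, and no bond of the methyl group, the phenyl ring or the nitro group changes.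

The product is a five-membered ring of four carbon atoms and one nitrogen atom, and this ring carries no formal charge. C3 now bears the methyl group and C7, C7 is a ring methylene, C2 is a ring carbon with one hydrogen, and C5 bears the phenyl ring.

In this class one molecule passes through the saddle point; level, geometries and harmonic frequencies: B3LYP-D3(BJ)/def2-SVP; an ideal gas, 298.15 K, 1 atm; barriers count from the reactant at its lowest located minimum. From electronic to Gibbs free energy a barrier adds three changes: zero-point energy, thermal enthalpy, and entropy times minus the temperature. The barrier goes from 11.7 kcal/mol in electronic energy to 12.7 kcal/mol in free energy: by +1.0 kcal/mol. The entropy term alone comes to +2.2 kcal/mol: a single molecule keeps its translation and nearly all its rotation on the way to the saddle point. 66 reactions counted for the class: a median correction of +0.7 kcal/mol, four in five between -0.2 kcal/mol and +1.0 kcal/mol; here it lies at the upper end of that range. For a further reaction of the class: its electronic barrier plus 0.7 kcal/mol, margin 0.9 kcal/mol: enough in at least four of five counted reactions. 11.7 kcal/mol plus 0.7 kcal/mol makes 12.4 kcal/mol; computed: 12.7 kcal/mol; the gap, 0.3 kcal/mol, lies inside the margin.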